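Four ways lead from the same two molecules to a ring: which of the four comes to the smallest barrier, and in what does its transition state differ from the others?

Start with what the drawings give. The dipole is `C/[N+:1]([CH2-:6])=[CH:5]/C#N`: N1 carries a methyl group, a single bond to the methylene end C6, which bears the formal negative charge, and a double bond to C5, which carries the cyano group. The partner imine is `COC[N:4]=[CH2:9]`, with a double bond between N4 and C9 and a methoxymethyl group on N4. The dipole offers two carbon ends, C5 and C6; the imine offers N4 and C9. What has to be known is which goes to which.

There are two pairings. In `C/[N+:1]([CH2-:6])=[CH:5]/C#N.COC[N:4]=[CH2:9]>>COC[N:4]1[C@H:5](C#N)[N:1](C)[CH2:6][CH2:9]1`, C5-N4 forms and C6-C9 forms, giving `COCN1CCN(C)[C@H]1C#N`. In `C/[N+:1]([CH2-:6])=[CH:5]/C#N.COC[N:4]=[CH2:9]>>COC[N:4]1[CH2:6][N:1](C)[C@H:5](C#N)[CH2:9]1`, C5-C9 forms and C6-N4 forms, giving `COC[N:4]1[CH2:9][C@@H:5](C#N)[N:1](C)[CH2:6]1`. Each product holds a ring of five atoms. N4-C9 and N1-C5 each drop to a single bond in both pairings. The path names record the pairing: C9 goes to the substituted carbon C5 or to the unsubstituted carbon C6.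

Each pairing also comes in two shapes at the transition state. In the endo shape the methoxymethyl group on N4 points to the side of N1, the dipole's middle atom; in the exo shape it points away from N1. That makes four paths to examine.

Three things are open. How far have the new bonds come at each transition state? How high is each barrier? And where do the transition states differ?

Take the bonds. By bond order is meant the Wiberg bond order in the IAO basis, by charge the IAO charge, at B3LYP-D3(BJ)/def2-SVP. How far along is each pair of new bonds? On average the two forming bonds stand at 34% of their change in bond order at the transition state of the endo carbon to unsubstituted carbon path. The other pairing in the endo shape has its own figure: on average the two forming bonds stand at 31% of their change in bond order at the transition state of the endo carbon to substituted carbon path, and C6-N4 and C5-C9 are about equally far along at the transition state of the endo carbon to substituted carbon path. The exo shape comes next: on average the two forming bonds stand at 31% of their change in bond order at the transition state of the exo carbon to substituted carbon path. The fourth path completes the set: on average the two forming bonds stand at 32% of their change in bond order at the transition state of the exo carbon to unsubstituted carbon path. The transition state is early in all four paths. Is the change shared evenly between the two new bonds? In rising order of the synchronicity at the transition state: the exo carbon to unsubstituted carbon path, 0.70, and the endo carbon to unsubstituted carbon path, 0.74, about the same; the exo carbon to substituted carbon path, 0.91, and the endo carbon to substituted carbon path, 0.95, about the same.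

Heights come next, and they need a convention. What follows is electronic energy at ωB97M-V/def2-TZVP on geometries from B3LYP-D3(BJ)/def2-SVP in the gas phase, with each barrier counted from the separated molecules, wherever nothing else is named. How high is each barrier? In rising order of the barrier in electronic energy above the separated molecules at ωB97M-V/def2-TZVP//B3LYP-D3(BJ)/def2-SVP in the gas phase: the endo carbon to substituted carbon path, -1.0 kcal/mol; the exo carbon to substituted carbon path, 0.9 kcal/mol; the endo carbon to unsubstituted carbon path, 3.3 kcal/mol; the exo carbon to unsubstituted carbon path, 4.8 kcal/mol. The four barriers span a range of 5.8 kcal/mol between the lowest and the highest value of the barrier in electronic energy above the separated molecules at ωB97M-V/def2-TZVP//B3LYP-D3(BJ)/def2-SVP in the gas phase in the series.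

The test of shape comes from the two paths that form C5-C9 and C6-N4, which differ in shape alone. The barrier in electronic energy above the separated molecules at ωB97M-V/def2-TZVP//B3LYP-D3(BJ)/def2-SVP in the gas phase of the endo carbon to substituted carbon path lies 1.9 kcal/mol below that of the exo carbon to substituted carbon path. In the calculation, the endo carbon to substituted carbon path is favoured over the exo carbon to substituted carbon path, of the paths computed. What does a change of pairing do within the endo shape? The barrier in electronic energy above the separated molecules at ωB97M-V/def2-TZVP//B3LYP-D3(BJ)/def2-SVP in the gas phase of the endo carbon to unsubstituted carbon path lies 4.3 kcal/mol above that of the endo carbon to substituted carbon path. And the exo path to the unsubstituted carbon? The barrier in electronic energy above the separated molecules at ωB97M-V/def2-TZVP//B3LYP-D3(BJ)/def2-SVP in the gas phase of the endo carbon to substituted carbon path lies 5.8 kcal/mol below that of the exo carbon to unsubstituted carbon path.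

Do the products differ in energy? In rising order of the reaction energy in electronic energy between the separate, relaxed molecules of the two sides at ωB97M-V/def2-TZVP//B3LYP-D3(BJ)/def2-SVP in the gas phase: the endo carbon to unsubstituted carbon path, -55.8 kcal/mol, and the exo carbon to unsubstituted carbon path, -55.8 kcal/mol, and the endo carbon to substituted carbon path, -55.6 kcal/mol, and the exo carbon to substituted carbon path, -55.6 kcal/mol, about the same.

What remains is the charge at the transition states. Start with C5, the carbon with the cyano group. In rising order of the charge on C5 at the transition state: the endo carbon to substituted carbon path, -0.24 e; the exo carbon to substituted carbon path, -0.20 e; the exo carbon to unsubstituted carbon path, -0.14 e; the endo carbon to unsubstituted carbon path, -0.10 e. Does the charge on C5 at the transition state go along with the barrier? 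

Among the four paths, in five of the six pairs that differ in both, the lower barrier in electronic energy above the separated molecules at ωB97M-V/def2-TZVP//B3LYP-D3(BJ)/def2-SVP in the gas phase goes with the more negative charge on C5 at the transition state, in the other one with the less negative.

The next atom to ask about is C6. In rising order of the charge on C6 at the transition state: the endo carbon to unsubstituted carbon path, -0.25 e; the exo carbon to unsubstituted carbon path, -0.22 e; the exo carbon to substituted carbon path, -0.14 e, and the endo carbon to substituted carbon path, -0.12 e, about the same. Does the charge on C6 at the transition state go along with the barrier?

Among the four paths, in four of the five pairs that differ in both, the lower barrier in electronic energy above the separated molecules at ωB97M-V/def2-TZVP//B3LYP-D3(BJ)/def2-SVP in the gas phase goes with the less negative charge on C6 at the transition state, in the other one with the more negative; in one further pair the barrier differs though that charge does not.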